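For the step `CO/[CH:6]=[CH:2]/[CH:3]=[C:7](/F)[CH3:4]>>CO[CH2:6]/[CH:2]=[CH:3]\[C:7](F)=[CH2:4]`, which bonds change, where does the transition state lie and how high is the barrier?

C6 carries the methoxy group and is double-bonded to C2. C7 carries the fluorine and the methyl carbon C4, and it is double-bonded to C3. C2 and C3 are joined by a single bond. H4 is one of the hydrogens on C4, and the drawing moves it to C6: H4-C6 forms and H4-C4 breaks. In the same step C4-C7 rises to a double bond, C3-C2 rises to a double bond, C7-C3 drops to a single bond and C2-C6 drops to a single bond. The step drawn here, read from left to right, is a [1,5]-sigmatropic hydrogen shift.

The forecaster reasoned that the barrier would pay for stretching a carbon-hydrogen bond with the pi system only partly reorganised. The forecaster thought that substituents would change this modestly. It expected no large lowering from the methoxy group on the receiving carbon C6. The forecaster judged that the barrier would lie a little above that of the parent diene. The forecaster reasoned that the hydrogen would be shared in a single cyclic transition state, so it expected H4-C4 to break and H4-C6 to form together. A transition state close to midway between the two ends would be the natural place for this. The path should run smoothly through one stage, with no intermediate plateau.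

Now to the path. What follows is electronic energy at B3LYP-D3(BJ)/def2-SVP in the gas phase, with each barrier counted from the minimum at the reactant end of the path, wherever nothing else is named. Likewise, by bond order is meant the Wiberg bond order in the IAO basis, by charge the IAO charge. For the bonds at H4, 4% into the stretch of the path in which the bonds change, the electronic energy at B3LYP-D3(BJ)/def2-SVP in the gas phase stands at 19.0 kcal/mol above the minimum at the reactant end of the path; H4-C6 is 2.03 Å long (bond order 0.05), H4-C4 is 1.11 Å long (0.89).

Where does the transition state lie? The transition state is reached at 51% of the stretch of the path in which the bonds change. Around H4 at that point, 51% into the stretch of the path in which the bonds change, the electronic energy at B3LYP-D3(BJ)/def2-SVP in the gas phase stands at 39.4 kcal/mol above the minimum at the reactant end of the path; H4-C6 is 1.42 Å long (bond order 0.47), H4-C4 is 1.47 Å long (0.43). For the position of this saddle point, the blind forecast that the transition state would be central holds: at the transition state the two forming and breaking bonds stand, on average, at 53% of their change in bond order; under 40% counts as early and over 60% as late, so it is central; the per cent of the stretch measures something else, the place on the way.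

Do H4-C4 and H4-C6 change together or one after the other? The blind forecast that the two bonds would change together along the path holds: along the path H4-C4 and H4-C6 change together. In detail, H4-C4 reaches half of its change at 49% of the stretch of the path in which the bonds change, and H4-C6 reaches half of its change at 51% of that stretch. The blind forecast that the path would run in one stage holds: along the path the bonds change in one stage.

How high is the barrier? It comes out as a 43.1 kcal/mol barrier in electronic energy above the minimum at the reactant end of the path at ωB97M-V/def2-TZVP//B3LYP-D3(BJ)/def2-SVP in the gas phase. Beside it stands a 39.4 kcal/mol barrier in electronic energy above the minimum at the reactant end of the path at B3LYP-D3(BJ)/def2-SVP in the gas phase. The blind forecast of 36.0 kcal/mol for the barrier in electronic energy above the minimum at the reactant end of the path at B3LYP-D3(BJ)/def2-SVP in the gas phase came out 3.4 kcal/mol too low.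

The path goes on beyond the point at 51% of the stretch of the path in which the bonds change: the energy there is still 29.9 kcal/mol above the minimum at the product end of the path. The calculation gives a 9.5 kcal/mol reaction energy in electronic energy between the minima at the two ends of the path at B3LYP-D3(BJ)/def2-SVP in the gas phase.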